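`C[C@H:6]1[C:7](F)=[CH:2][CH2:8][S:4]1(=O)=O`

C6-S4 and C8-S4 are the bonds at stake in `C[C@H:6]1[C:7](F)=[CH:2][CH2:8][S:4]1(=O)=O>>C/[CH:6]=[C:7](/F)[CH:2]=[CH2:8].O=[S:4]=O`. The reactant is a cyclic sulfone whose five-membered ring contains one sulfur atom and four carbon atoms. S4 carries two oxygens and is joined to both C6 and C8. C6 is a stereogenic carbon bearing a methyl group and one hydrogen. Its ring neighbour C7 bears fluorine and is double-bonded to C2, which bears one hydrogen, and C8 is a methylene carbon. The reaction joins no atoms that were apart in the reactant. C6-S4 and C8-S4 both break, and S4 departs with its two oxygens as sulfur dioxide. C6-C7 rises to a double bond, drawn in the (E) form, C2-C8 rises to a double bond, and C7-C2 drops to a single bond, which leaves an open-chain diene with C8 as its methylene end. This reaction's class has a card (the numbers of one class's reactions, counted together), which rests on 36 reactions of our own computing; each is, as drawn, a cheletropic loss of sulfur dioxide from a 3-sulfolene to a diene; they all start from a 2-methyl-3-sulfolene with a group at position 3, or a 2-phenyl-3-sulfolene with a group at position 3 or 4; the card takes, of each reaction, the path that forms the new stereogenic double bond in the (E) form. At ωB97M-V/def2-TZVP//B3LYP-D3(BJ)/def2-SVP in the gas phase, all energies are electronic; a barrier counts from the minimum at the reactant end of the path. With 36.9 kcal/mol as their median, eight of ten of the card's barriers fall between 29.6 kcal/mol and 38.4 kcal/mol. On its own members, one left out at a time, the card's estimate errs by 2.7 kcal/mol on the mean and stays within two kcal/mol for 53% of them. Estimated from the other members alone, this reaction's barrier is 36.9 kcal/mol. The barrier that the calculation finds for this reaction is 37.0 kcal/mol. Against the card's middle eight tenths this barrier lies inside the span. By 0.1 kcal/mol the estimate is too low: a miss smaller than the card's mean error, 2.7 kcal/mol. For the two breaking bonds the card keeps two counts: one of the shorter and one of the longer in each reaction; at the saddle point, the shorter breaking bond (C6-S4 here) spans 2.13 Å to 2.29 Å over the card's middle eight tenths, is estimated at 2.22 Å and calculated at 2.24 Å; the longer breaking bond (C8-S4 here) spans 2.41 Å to 2.49 Å over the card's middle eight tenths, is estimated at 2.46 Å and calculated at 2.43 Å.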